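How far along its path does the saddle point of this step lie, and where does that place the step among others of its kind? Begin at the reactant end of the path, before any bond has started to change. The step as drawn is `CCOC(=O)[C:9]1=[C:2](C)[N:3](C)[C:1](=[O:7])[C:8]1=[O:6]>>CCOC(=O)[C:9](/[C:2](C)=[N:3]/C)=[C:8]=[O:6].[C-:1]#[O+:7]`. The step drawn here, read from left to right, is a loss of carbon monoxide from a pyrrole-2,3-dione to an imidoylketene.

At this end the system is a single molecule built on a five-membered ring of four carbons and one nitrogen: N3, C1, C8, C9 and C2 in turn, with C2 joined back to N3. C1 carries the carbonyl oxygen O7 and C8 carries the carbonyl oxygen O6, so the ring holds two carbonyl groups on neighbouring atoms. C9 and C2 share the ring's carbon-carbon double bond. All five ring atoms are reacting atoms, and three of them bear a group: a methyl group sits on N3, a second methyl group sits on C2, and an ethyl ester group sits on C9, joined through its carbonyl carbon. C1 and C8 carry nothing beyond their oxygens and their ring neighbours.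

Two bonds break, N3-C1 and C1-C8. Both are bonds to C1, so that atom leaves the ring with O7 as carbon monoxide, `[C-:1]#[O+:7]`, and C1-O7 rises to a triple bond. No bond forms between atoms that were apart. The ring is gone, one molecule has become two, and the remaining atoms make up the open-chain `CCOC(=O)[C:9](=[C:8]=[O:6])/[C:2](C)=[N:3]/C`. Along that chain N3-C2 rises to a double bond, which carries the methyl group on N3 at one end and the methyl group on C2 at the other. C9-C2 drops to a single bond. C8-C9 rises to a double bond, and so C9, C8 and O6 make up the ketene unit, with the ethyl ester group still on C9. In this product C8 has two neighbours only, C9 and O6, and C9 is bonded to C8, C2 and the ester carbonyl carbon.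

At B3LYP-D3(BJ)/def2-SVP in the gas phase: electronic energies, counted from the minimum at the reactant end of the path; a bond's progress is the share made of its change in Wiberg bond order between the path's two ends. The barrier comes to 48.1 kcal/mol, the reaction energy to +37.8 kcal/mol. At the saddle point N3-C1 measures 2.09 Å (bond order 0.32) and C1-C8 measures 2.34 Å (bond order 0.20). 75%: so far, on the mean, the two breaking bonds have come at the saddle point; over 49 steps of the class, computed alike, the median is 75%, and the middle eight tenths run from 71% to 78%: this step lies inside that span. Up to a reaction energy of +39.7 kcal/mol, their median, these steps make up the less uphill half, with saddle points at a median of 73%; the other half at 75%: in this class the bonds have come less far at the saddle points of the less uphill steps; this step is of the less uphill half. Its class beside two others computed alike, in the order of their median reaction energies; each gives that median and the median of how far the bonds have come at the saddle points: 145 steps of the kind a 1,3-dipolar cycloaddition of an azide to an alkyne: -66.6 kcal/mol, 22%; 2,117 steps of the kind a Claisen-type [3,3]-sigmatropic rearrangement of an allyl vinyl or allyl aryl ether, sulfide or amine: -16.3 kcal/mol, 44%; this step's own class, 49 steps: +39.7 kcal/mol, 75%. B3LYP-D3(BJ)/def2-SVP puts this step's reaction energy too high: on the same geometries ωB97M-V/def2-TZVP gives +29.1 kcal/mol. At ωB97M-V/def2-TZVP the median reaction energy for this step's class would be about +31 kcal/mol in place of +39.7 kcal/mol.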